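Bonds to make and break, read from `COC(=O)[C:8]#[N+:3][N-:6]C.C1COC([C:7]#[N:1])O1>>COC(=O)[c:8]1[n:3][n:6](C)[c:7](C2OCCO2)[n:1]1`: C8-N1 and N6-C7 form, and no bond is cut. The step drawn here, read from left to right, is a 1,3-dipolar cycloaddition of a nitrile imine to a nitrile. The nitrile imine `C[N-:6][N+:3]#[C:8]C(=O)OC` is a chain of three heavy atoms, C8, N3 and N6. C8 has a triple bond to N3, N3 carries the formal plus charge and has a single bond to N6, and N6 carries the formal minus charge. C8 bears the methyl ester group, joined through its carbonyl carbon, and N6 bears a methyl group. The nitrile `[N:1]#[C:7]C1OCCO1` has its triple bond between C7 and N1. N1 is the terminal atom, with nothing else on it. C7 is bonded to a saturated five-membered ring of three carbons and two oxygens, and the attachment point is the ring carbon between the two oxygens, which also carries a hydrogen. The pairing of ends is C8 with N1 and N6 with C7, so the two outer atoms of the chain both end up on the nitrile. New in the product `COC(=O)[c:8]1[n:1][c:7](C2OCCO2)[n:6](C)[n:3]1` is a neutral triazole ring, five-membered, with three nitrogens and two carbons. The formal charges are gone, C8-N3 and N1-C7 are ring bonds there, C8 bears the ester group, N6 its methyl group and C7 the oxygen-containing ring. Geometries from B3LYP-D3(BJ)/def2-SVP; on them electronic energies in the gas phase, barriers from the separated molecules. Between B3LYP-D3(BJ)/def2-SVP and ωB97M-V/def2-TZVP this step's barrier moves by +4.8 kcal/mol: from 2.5 kcal/mol to 7.3 kcal/mol. In its class, 39 steps computed alike, the same change comes to +3.8 kcal/mol in the median and to between +2.6 kcal/mol and +4.9 kcal/mol in eight of ten: this step lies inside that span. For a next step computed alike expect the barrier at ωB97M-V/def2-TZVP within 1.2 kcal/mol of its barrier at B3LYP-D3(BJ)/def2-SVP plus the class's median: the sum lay that near in eight of ten or more of the steps counted. This step's own barriers, 2.5 kcal/mol at B3LYP-D3(BJ)/def2-SVP and 7.3 kcal/mol at ωB97M-V/def2-TZVP, differ by 4.8 kcal/mol; with the median added the sum reads 6.3 kcal/mol and misses by 1.0 kcal/mol: within the allowance. This step is itself among the 39 steps counted.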